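Take this reaction, `COc1ccc([C:3]#[N+:6][CH2-:8])cc1.FC(F)(F)[CH:4]=[CH2:5]>>COc1ccc([C:3]2=[N:6][CH2:8][CH2:5][C@H:4]2C(F)(F)F)cc1`, and start with the bonds that have to be made and broken. Which bonds are new? C3-C4 forms and C8-C5 forms, so two bonds form. Which bonds go? Nothing breaks as drawn, yet C4-C5 drops to a single bond. You can check that on the drawing: C4 and C5 share a double bond on the left and a single bond on the right.

Now go through the left-hand partner atom by atom. You see a chain of three atoms, C3, N6 and C8. C3 carries a benzene ring with a methoxy group para to it, and a triple bond ties it to N6. N6 bears a formal positive charge. C8 is a methylene end with a formal negative charge. The two ends of this chain, C3 and C8, are the atoms that take on new partners. In the alkene, C4 carries the trifluoromethyl group and one hydrogen, and C5 is a methylene end.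

Which end goes to which? Read it off the product. C3 is bonded to C4, the carbon with the trifluoromethyl group, and C8 is bonded to C5, so the two methylene carbons end up as neighbours. Walk round the new ring and you meet C3, N6, C8, C5 and C4, and then you are back at C3. The product as drawn has a five-membered ring holding one nitrogen.

What becomes of the formal charges? The product is drawn with none, and the carbon-nitrogen triple bond of the left-hand partner appears there as a double bond. Do any hydrogens move? C8 and C5 each keep two, and C4 keeps its one. The methoxy-bearing ring stays untouched on C3, and C4 is now a stereocentre.

How high is the pass that leads to this product?

Each number in a solvent rests on single points at the gas-phase geometries, in electronic energy at B3LYP-D3(BJ)/def2-SVP, and is set against the gas phase; the barrier is counted from the complex of the two partners; up to 0.5 kcal/mol counts as about the same. For this step, the calculation finds a barrier of 2.6 kcal/mol in the gas phase. The conductor-like model leaves the barrier unchanged to the tenth of a kcal/mol in acetonitrile and leaves it unchanged to the tenth of a kcal/mol in toluene: both count as about the same as in the gas phase. SMD raises the barrier by 0.1 kcal/mol in acetonitrile and raises it by 0.1 kcal/mol in toluene: both count as about the same as in the gas phase. The conductor-like model and SMD lie within 0.5 kcal/mol of each other in the barrier, for each solvent. Charges are IAO charges. The labelled atoms are C3, N6 and C8 of the three-atom chain and C4 and C5 of the alkene, and at them C3-C4 and C8-C5 form and C4-C5 drops to a single bond. Signs aside, the labelled atoms bear about as much charge at the transition state as at the reactant end of the path. Of every 100 steps computed alike whose labelled atoms bear about as much charge, signs aside, at the transition state, acetonitrile in the conductor-like model lowers the barrier in 51, leaves it about the same in 33 and raises it in 16: this step is one of the 33 with about the same barrier; in SMD acetonitrile leaves this step's barrier about the same.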